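`FC(F)(F)[C@H:9]1[CH:2]=[N:5][CH2:6]1`

C9-C6 breaks, C9-C2 rises to a double bond, N5-C6 rises to a double bond, and C2-N5 drops to a single bond. These four changes turn a four-membered ring into an open chain of the same four atoms, with a methylene end on N5. Two such reactions are compared: the trifluoromethyl member, `FC(F)(F)[C@H:9]1[CH:2]=[N:5][CH2:6]1>>FC(F)(F)/[CH:9]=[CH:2]/[N:5]=[CH2:6]`, and the isopropyl member, `CC(C)[C@H:9]1[CH:2]=[N:5][CH2:6]1>>CC(C)/[CH:9]=[CH:2]/[N:5]=[CH2:6]`. They differ in one group and in nothing else. That group stands on C9, the ring carbon joined to both C2 and C6. C9 is an atom of the breaking bond and also of the bond that gains double-bond character, so the change sits directly on a reacting atom.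

What does the exchange of one group for the other do to the barrier? What happens at C9-C6 in each transition state? Where does each step end?

Throughout, the level is ωB97M-V/def2-TZVP//B3LYP-D3(BJ)/def2-SVP in the gas phase and the energies are given in electronic energy, unless something else is named; a barrier is counted from the reactant at its lowest located minimum. For the height of the barrier, going from the isopropyl member to the trifluoromethyl member raises the barrier in electronic energy above the reactant at its lowest located minimum at ωB97M-V/def2-TZVP//B3LYP-D3(BJ)/def2-SVP in the gas phase by 1.1 kcal/mol, from 36.2 kcal/mol to 37.3 kcal/mol.

On bonds, by bond order is meant the Wiberg bond order in the IAO basis, at B3LYP-D3(BJ)/def2-SVP. C9-C6 is the bond to take up next, with the varied group on one of its two atoms. How long is it at each transition state, and what share of its change in bond order has it made? Comparing the optimised structures, the two members are about the same in the C9-C6 distance and the share of its change in bond order that C9-C6 has made, all at the transition state. As for the place of the saddle point along the path, the transition state is central in both members. The comparison of bonds rests on C9-C6 alone; C9-C2, N5-C6 and C2-N5 stay outside it.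

The step ends in the open chain, and each chain stands apart from its ring by the same bond changes. For the two ends of each step, the reaction energy in electronic energy between the separate, relaxed molecules of the two sides at ωB97M-V/def2-TZVP//B3LYP-D3(BJ)/def2-SVP in the gas phase for the trifluoromethyl member, -2.7 kcal/mol, is higher than that for the isopropyl member, -4.3 kcal/mol.

How far the difference between the members hangs on the method can be read from one further comparison. In it, the barrier in electronic energy above the reactant at its lowest located minimum at B3LYP-D3(BJ)/def2-SVP in the gas phase for the isopropyl member, 33.2 kcal/mol, is lower than that for the trifluoromethyl member, 34.3 kcal/mol.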